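`[CH2:1]=[CH:9][CH:6]=[CH2:5].CC(C)[CH:2]=[O:8]>>CC(C)[C@H:2]1[CH2:1][CH:9]=[CH:6][CH2:5][O:8]1`

`F/[CH:5]=[CH:6]/[CH:9]=[CH2:1].CC(C)[CH:2]=[O:8]>>CC(C)[C@@H:2]1[CH2:1][CH:9]=[CH:6][C@H:5](F)[O:8]1`

The two reactions shown share their class: either one, taken from left to right as drawn, is a hetero-Diels-Alder reaction of a diene with a heterodienophile.

The fluoro member has a fluorine atom on C5 where the hydrogen member has a hydrogen atom. On the left-hand side of the hydrogen member stand butadiene, its four carbons forming the chain C1, C9, C6, C5, and an aldehyde, whose carbonyl carbon C2 bears an isopropyl group and whose oxygen is O8. The left-hand side of the fluoro member holds the same aldehyde and the same chain with fluorine at its C5 end. On the right-hand side of each member stands one molecule, a six-membered ring of the atoms O8, C2, C1, C9, C6 and C5. The right-hand side has two bonds that the left-hand side has not: C1-C2 forms and C5-O8 forms, so the ring closes. The double bonds C1-C9, C6-C5 and C2-O8 are gone: each drops to a single bond. C9-C6 rises to a double bond, the one carbon-carbon double bond of the ring. The fluorine atom sits on an atom whose bonds change. On the left-hand side C5 is the chain end, double-bonded to C6; on the right-hand side C5 is the ring carbon between C6 and O8, and it still bears the fluorine atom.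

Either member's reaction energy is a difference between the separate, relaxed molecules of the two sides: right-hand side less left-hand side; the four reaction energies are electronic energies, computed for the gas phase; at neither level is a structure relaxed again: reactants and products stand as optimised at B3LYP-D3(BJ)/def2-SVP; two reaction energies within 1.0 kcal/mol of each other are too close to call; otherwise the more negative one is named as the lower.

At B3LYP-D3(BJ)/def2-SVP, -25.9 kcal/mol is computed as the reaction energy of the hydrogen member, -32.9 kcal/mol as that of the fluoro member: a difference of 7.0 kcal/mol, and the fluoro member lies lower.

For the reaction energy at ωB97M-V/def2-TZVP the calculation returns -26.7 kcal/mol for the hydrogen member and -33.9 kcal/mol for the fluoro member: the fluoro member is lower in reaction energy by 7.2 kcal/mol.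

The fluoro member's reaction energy less the hydrogen member's equals the energy of an exchange on paper, in which the fluoro member's reaction runs forwards and the hydrogen member's backwards.

The step from B3LYP-D3(BJ)/def2-SVP to ωB97M-V/def2-TZVP changes the reaction energy of the hydrogen member by -0.8 kcal/mol and that of the fluoro member by -1.0 kcal/mol; the difference was -7.0 kcal/mol and becomes -7.2 kcal/mol: a change of 0.2 kcal/mol.

For 1,499 counted pairs from 1,358 reactions of the class, the median shift of a reaction energy is 1.3 kcal/mol in size, the median change of a difference 0.5 kcal/mol; eight in ten differences change by 1.3 kcal/mol or less; of 1,075 pairs with a lower member at B3LYP-D3(BJ)/def2-SVP, that member is still the lower at ωB97M-V/def2-TZVP in 960, the other one in 2, and the call is too close in 113; this pair was itself counted for the class.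

Looking ahead to the next pair of this class, the difference at B3LYP-D3(BJ)/def2-SVP serves as the estimate at ωB97M-V/def2-TZVP, to within 1.3 kcal/mol eight times out of ten; the ranking is kept in 960 of 1,075 ranked pairs; for a single reaction energy the median shift is 1.3 kcal/mol: at least twice a difference's 0.5 kcal/mol; agreement between the two settings is counted; the accuracy of either level is a separate matter.

This pair's own difference changes by 0.2 kcal/mol between the two settings, within the rule's 1.3 kcal/mol; at B3LYP-D3(BJ)/def2-SVP as at ωB97M-V/def2-TZVP, the lower reaction energy belongs to the fluoro member.

How often such an estimate holds was counted on some computed cases of the class; for further cases it may hold less often.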